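Which groups stand on or next to the reacting atoms in `C[C:7]1=[CH:11][CH2:4][C:3](C2CCCC2)=[CH:2][CH2:1]1>>C[c:7]1[cH:11][cH:4][c:3](C2CCCC2)[cH:2][cH:1]1.[H][H]`? A methyl group stands on C7, next to the methylene carbon C1, and a cyclopentyl group stands on C3, next to the methylene carbon C4. As drawn, from left to right, this step is a loss of dihydrogen from a cyclohexa-1,4-diene to an arene.

What does the reactant look like as drawn? The reactant `C[C:7]1=[CH:11][CH2:4][C:3](C2CCCC2)=[CH:2][CH2:1]1` has a six-membered ring. C7 and C11 share one double bond, and C3 and C2 share the other. C4 joins C11 to C3, and C1 joins C2 to C7, with C4 and C1 opposite each other across the ring. C11 and C2 each bear one hydrogen.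

Which bonds are made and lost? H4 stands on C4 and H1 on C1. The H4-C4 bond breaks, the C1-H1 bond breaks, and the H4-H1 bond forms, giving dihydrogen, `[H][H]`.

What is new in the product? The product `C[c:7]1[cH:11][cH:4][c:3](C2CCCC2)[cH:2][cH:1]1` has a new arene ring in place of the diene ring, and C4 and C1 now each bear one hydrogen.

The geometries come from B3LYP-D3(BJ)/def2-SVP; the barriers, electronic energies in the gas phase, count from the reactant at its lowest located minimum. At B3LYP/def2-SVP this step's barrier is 49.1 kcal/mol, at B3LYP-D3(BJ)/def2-SVP 46.5 kcal/mol: a move by -2.6 kcal/mol. Of its class 100 steps are computed alike: for them that move has a median of -2.3 kcal/mol, and eight of ten lie between -2.5 kcal/mol and -1.9 kcal/mol: this step lies under the lower end of that span. An estimate for a next step of the class computed alike: its barrier at B3LYP/def2-SVP and the class's median on top, 0.4 kcal/mol either way, for the barrier at B3LYP-D3(BJ)/def2-SVP; eight of ten or more of the counted steps bear that out. This step's own barriers, 49.1 kcal/mol at B3LYP/def2-SVP and 46.5 kcal/mol at B3LYP-D3(BJ)/def2-SVP, differ by 2.6 kcal/mol; adding the median gives 46.8 kcal/mol and leaves 0.3 kcal/mol: within the allowance; the allowance is the greater distance from the median to an end of the span, so a step past the end nearer the median may still lie within it. The 100 steps counted include this step.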